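Let's stand at the board and look at the two molecules before anything happens. In `COC(=O)[C:7](C#N)=[N+:4]=[N-:1]` the carbon C7 carries an ester group and a cyano group, and it is bound to N4, which is bound in turn to the terminal nitrogen N1. As drawn, N4 has a formal positive charge and N1 a formal negative one. In `C1CC1[N:8]=[CH2:9]` the nitrogen N8 carries a cyclopropyl ring, and C9 is a methylene end.

We write the whole step out as `COC(=O)[C:7](C#N)=[N+:4]=[N-:1].C1CC1[N:8]=[CH2:9]>>COC(=O)[C@@:7]1(C#N)[N:4]=[N:1][N:8](C2CC2)[CH2:9]1`.

The step drawn here, read from left to right, is a 1,3-dipolar cycloaddition of a diazo compound to an imine.

Two bonds form, C7-C9 and N1-N8. We see a ring of five atoms in the drawn product, with the ester group and the cyano group still on C7 and the cyclopropyl ring still on N8. In that drawing C7-N4 drops to a single bond, and C9-N8 drops to a single bond as well. The formal charges on N4 and N1 are gone.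

The saddle point and the minima on both sides are optimised at B3LYP-D3(BJ)/def2-SVP, and every other level we use is a single point on those geometries. At the saddle point the reacting atoms form a ring of five atoms, and the carbonyl group on C7 is s-trans. So we have one path and several levels, and our questions are plain ones. How high is the saddle point at each level? Which way does each level shift the barrier, and by how much? What does the step as a whole release at each level?

We fix our convention now: the level is B3LYP-D3(BJ)/def2-SVP in the gas phase, the energies are given in electronic energy and a barrier is counted from the separated molecules, unless something else is named.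

Let's take the shifts one at a time, beginning with the two levels that share a name and differ in basis set. For the one we write down here, set against B3LYP-D3(BJ)/def2-SVP, M06-2X/6-31G(d)//B3LYP-D3(BJ)/def2-SVP raises the barrier, counted from the separated molecules, by 1.1 kcal/mol; both barriers are in electronic energy in the gas phase. For its partner, set against B3LYP-D3(BJ)/def2-SVP, M06-2X/def2-TZVP//B3LYP-D3(BJ)/def2-SVP raises the barrier, counted from the separated molecules, by 5.9 kcal/mol; both barriers are in electronic energy in the gas phase. With another name on the board, set against B3LYP-D3(BJ)/def2-SVP, PBE0-D3(BJ)/def2-TZVP//B3LYP-D3(BJ)/def2-SVP moves the barrier, counted from the separated molecules, by 0.7 kcal/mol: the two values count as about the same; both barriers are in electronic energy in the gas phase. And for the remaining level on our list, set against B3LYP-D3(BJ)/def2-SVP, ωB97M-V/def2-TZVP//B3LYP-D3(BJ)/def2-SVP raises the barrier, counted from the separated molecules, by 3.5 kcal/mol; both barriers are in electronic energy in the gas phase.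

Now the barriers themselves, in the same order of levels. In the calculation, the barrier in electronic energy above the separated molecules in the gas phase, always with the saddle point and the minima on both sides as optimised at B3LYP-D3(BJ)/def2-SVP, comes to 21.1 kcal/mol at B3LYP-D3(BJ)/def2-SVP, 22.2 kcal/mol at M06-2X/6-31G(d), 27.0 kcal/mol at M06-2X/def2-TZVP, 21.8 kcal/mol at PBE0-D3(BJ)/def2-TZVP and 24.6 kcal/mol at ωB97M-V/def2-TZVP.

That leaves the two ends of the path, and we go through the levels in that order once more.

For the step as a whole the calculation gives a reaction energy of -17.6 kcal/mol between the separate, relaxed molecules of the two sides, in electronic energy at B3LYP-D3(BJ)/def2-SVP in the gas phase. Beside it we write a reaction energy of -22.4 kcal/mol between the separate, relaxed molecules of the two sides, in electronic energy at M06-2X/6-31G(d)//B3LYP-D3(BJ)/def2-SVP in the gas phase. Then comes a reaction energy of -16.2 kcal/mol between the separate, relaxed molecules of the two sides, in electronic energy at M06-2X/def2-TZVP//B3LYP-D3(BJ)/def2-SVP in the gas phase. The next entry is a reaction energy of -22.2 kcal/mol between the separate, relaxed molecules of the two sides, in electronic energy at PBE0-D3(BJ)/def2-TZVP//B3LYP-D3(BJ)/def2-SVP in the gas phase. The final entry on the board is a reaction energy of -20.6 kcal/mol between the separate, relaxed molecules of the two sides, in electronic energy at ωB97M-V/def2-TZVP//B3LYP-D3(BJ)/def2-SVP in the gas phase.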